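On seeing `c1ncc(cc1C#CC)-c1ccc2Oc3c(c[c:4]([Cl:1])nc3)[C@]3(COC(N)=N3)c2c1.[n-:8]1cccc1>>C(#Cc1cc(-c2cc3c(Oc4cn[c:4](-[n:8]5cccc5)cc4[C@]43N=C(N)OC4)cc2)cnc1)C.[Cl-:1]`, the forecaster thought at once of the ring nitrogen beside C4. What happens here is an attack by an anion at a halogen-bearing aromatic carbon. The drawing settles the bookkeeping: the substrate carries Cl1 on C4, the pyrrolide brings N8, C4-N8 forms and C4-Cl1 breaks. It leaves open how hard this is, and what the two bonds look like at the saddle point.

What has to be known about the ring? The forecaster reasoned that the neighbouring nitrogen should take up negative charge during the attack, and that no stronger acceptor would help it. What about the attacking anion? The forecaster judged the pyrrolide to be a delocalised, fairly soft anion that should gain little from attacking. Chloride was thought to be the better leaving group, so the transition state should lean toward the addition side. What would the climb cost? The forecaster expected the resting anion to be bound to the amino group or to ring hydrogens near C4. Giving up that binding should raise the barrier, and disturbing the pyridine ring should add to the cost. The forecaster inferred its estimate of the barrier from these costs. The forecaster pictured a transition state with C4-N8 unfinished and C4-Cl1 moderately stretched. Attack by nitrogen should run ahead of that stretching.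

Each of these claims needs a number. A neural network potential named OrbMol v2 produced both geometries and energies. One convention comes next: the measure is gas-phase free energy (298 K and 1 atm, low modes treated after Grimme), from the two partners' complex.

What is the energy balance of the step? The computation returns a reaction energy of -50.1 kcal/mol from the first minimum to the last, with the products together as one complex. At this level, the step as a whole is further downhill than the guess of little gain from attacking would suggest. And how high is the climb for the pyrrolide? The step comes with a barrier of 14.3 kcal/mol. The blind forecast of 19.0 kcal/mol for the barrier lay 4.7 kcal/mol too high. The barrier starts from one conformer and arrangement of the partners, and a lower one is not ruled out.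

The bonds and the charge remain to be examined. Wiberg bond orders and charges were taken from GFN2-xTB. Where does the charge stand between the two partners? The substrate has taken up electron density at the transition state, and the pyrrolide has given up electron density at the saddle point.

What about the new bond? The product has C4-N8 at 1.41 Å at the path's end. The saddle point carries a bond order of 0.37 for C4-N8 at the saddle, with C4-N8 at 2.04 Å at the saddle. The forecast of 1.80 Å for C4-N8 was 0.24 Å too short.

And the bond to chlorine? The reactant has C4-Cl1 measuring 1.75 Å at the start of the path. The saddle point carries a bond order of 0.91 for C4-Cl1 at the saddle, with a C4-Cl1 distance of 1.78 Å at the saddle point. The guess of 2.00 Å for C4-Cl1 was 0.22 Å too long. The potential stands in for ωB97M-V in def2-TZVPD. To agree with DFT on like steps, the energy of the saddle point was lowered by three tenths of a kcal/mol.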